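Let us put the reaction on the board and read it slowly: `C[C:2]1=[N+:3]([O-:4])CCC1.C/[CH:1]=[CH:8]\C(F)(F)F>>C[C@:2]12CCC[N:3]1[O:4][C@H:8](C(F)(F)F)[C@@H:1]2C`.

We begin on the left with the five-membered ring. C2 carries a methyl group and is joined by the double bond to N3, and its third neighbour is a ring methylene group. N3 carries a positive formal charge and holds O4, which carries a negative formal charge and has N3 as its sole neighbour. Three methylene groups lead from N3 round the ring to C2. Now the alkene. C1 carries a methyl group and one hydrogen, and C8 carries a trifluoromethyl group and one hydrogen. The drawing places these two groups cis across the double bond.

The step drawn here, read from left to right, is a 1,3-dipolar cycloaddition of a nitrone to an alkene.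

Reading across the arrow, we see two bonds form, C2-C1 and O4-C8. C2-N3 drops to a single bond, and C1-C8 drops to a single bond as well. The formal charges on N3 and O4 are gone on the right, and a new ring closes through C2, N3, O4, C8 and C1. That new ring and the old one share C2 and N3, and C2, C1 and C8 are stereocentres in the product as drawn. The reacting atoms form a ring of five atoms at the transition state, which the calculation has as exo.

We need two conventions on the board. We take it that energies are given in electronic energy at B3LYP-D3(BJ)/def2-SVP in the gas phase and a barrier is counted from the complex of the two partners, unless something else is named. For the bonds, the bond orders are of Wiberg's kind, in the IAO basis and the charges are IAO charges.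

Our eyes go to the carbon C2 and its partner C1, and to O4 and its partner C8, and there the point at 24% of the stretch of the path in which the bonds change has an electronic energy at B3LYP-D3(BJ)/def2-SVP in the gas phase of 10.7 kcal/mol above the complex of the two partners, with 2.48 Å for C2-C1 (bond order 0.14), 2.29 Å for O4-C8 (0.14).

Where does the transition state lie? The transition state is reached at 51% of the stretch of the path in which the bonds change.

How far have the two forming bonds come there? The two forming bonds have made 42% of their change in bond order at the transition state, on average: by that measure (under 40% early, over 60% late) it is central; where it lies on the way, in per cent of the stretch, is another measure.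

How high is the barrier at that point? The calculation gives a 16.5 kcal/mol barrier at B3LYP-D3(BJ)/def2-SVP in the gas phase, in electronic energy, above the complex of the two partners. Beside it stands a 19.5 kcal/mol barrier at ωB97M-V/def2-TZVP//B3LYP-D3(BJ)/def2-SVP in the gas phase, in electronic energy, above the complex of the two partners.

Along the path the bonds change in one stage.

We go back to C2 and C1, and to O4 and C8, where the point at 75% of the stretch of the path in which the bonds change has an electronic energy at B3LYP-D3(BJ)/def2-SVP in the gas phase of 9.0 kcal/mol above the complex of the two partners, with 1.87 Å for C2-C1 (bond order 0.74), 1.83 Å for O4-C8 (0.66).

The point at 75% of that stretch is not the path's end: its energy stands 25.1 kcal/mol above the minimum at the product end of the path. The step as a whole has a reaction energy of -16.1 kcal/mol at B3LYP-D3(BJ)/def2-SVP in the gas phase, in electronic energy, between the minima at the two ends of the path.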